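Take the reactant as drawn, `C[C@@]1(C2CC2)C[C@:8]2(C)[N:5]=[CH:4][C@H:7]1[N:2]=[N:1]2`, with every bond where the drawing puts it. It is a bicyclic compound: two bridgehead carbons joined by three bridges of two atoms each. C8 is one bridgehead and carries a methyl group. C7 is the other and carries a hydrogen. One bridge is the nitrogen pair, N1 and N2, joined by a double bond, with N1 on C8 and N2 on C7. The second bridge is N5 and C4, also joined by a double bond, with N5 on C8 and C4 on C7. The third bridge is all carbon: a methylene on C8, then a quaternary carbon on C7 that holds a methyl group and a cyclopropyl group.

Reading this as a synthetic chemist, I put my finger on the nitrogen bridge. The whole reaction is `C[C@@]1(C2CC2)C[C@:8]2(C)[N:5]=[CH:4][C@H:7]1[N:2]=[N:1]2>>C[C@@]1(C2CC2)C[C:8](C)=[N:5][CH:4]=[CH:7]1.[N:2]#[N:1]`. The bridge leaves as dinitrogen, `N#N`, and what stays behind is a ring of six atoms, `CC1=NC=C[C@](C)(C2CC2)C1`. Nothing comes in from outside: one molecule goes apart into two.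

The drawings settle the bookkeeping. Two bonds break, C8-N1 and N2-C7. C8-N5 rises to a double bond, and so does C7-C4. C4-N5 drops to a single bond. N1-N2 ends as the triple bond of dinitrogen.

The drawings leave three things open. How high is the climb? Where on the path does the transition state lie? Do C8-N1 and N2-C7 go together, or does one go before the other?

Two conventions are needed to follow the path. For the state of a bond, bond orders are Wiberg bond orders in the IAO basis and charges are IAO charges. For the heights, unless something else is named, an energy here is an electronic energy at B3LYP-D3(BJ)/def2-SVP in the gas phase, and a barrier is counted from the minimum at the reactant end of the path.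

Start with the position of the saddle point. The transition state comes at 25% of the stretch of the path in which the bonds change. What to look at in the molecule there are the two bonds to the nitrogen bridge, one on each bridgehead: 25% into the stretch of the path in which the bonds change, the electronic energy at B3LYP-D3(BJ)/def2-SVP in the gas phase stands at 6.6 kcal/mol above the minimum at the reactant end of the path; C8-N1 is 1.80 Å long (bond order 0.57), N2-C7 is 1.84 Å long (0.57).

For the height of this climb, the calculation gives a 6.6 kcal/mol barrier in electronic energy above the minimum at the reactant end of the path at B3LYP-D3(BJ)/def2-SVP in the gas phase. Set beside it stands a 9.9 kcal/mol barrier in electronic energy above the minimum at the reactant end of the path at ωB97M-V/def2-TZVP//B3LYP-D3(BJ)/def2-SVP in the gas phase.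

Judged by how far the bond changes have come, the transition state is early. Which of the two bonds has come further at this point? At the transition state, N2-C7 and C8-N1 are about equally far along.

That leaves the whole course of the pair. C8-N1 reaches half of its change at 33% of the stretch of the path in which the bonds change, and N2-C7 reaches half of its change at 32% of that stretch. Along the path N2-C7 and C8-N1 change together.

Then comes the product end of the stretch, with the same two bonds to look at again, as the dinitrogen parts from the ring. At that end, 96% into the stretch of the path in which the bonds change, the electronic energy at B3LYP-D3(BJ)/def2-SVP in the gas phase stands at 21.1 kcal/mol below the minimum at the reactant end of the path; C8-N1 is 2.49 Å long (bond order 0.05), N2-C7 is 2.51 Å long (0.06).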